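`COc1cccc[c:9]1[O:6][C:8](SC)=[S:2]>>COc1cccc[c:9]1[S:2][C:8](SC)=[O:6]`

`CS[C:8](=[S:2])[O:6][c:9]1ccccc1-c1ccccc1Cl>>CS[C:8]([S:2][c:9]1ccccc1-c1ccccc1Cl)=[O:6]`

The two reactions shown share their class: either one, taken from left to right as drawn, is a 1,3 shift of an aryl group from oxygen to sulfur in O-aryl thiono compounds.

One group is all that separates these two substrates, and it stands on the ring carbon next to C9. The methoxy member carries a methoxy group there. The 2-chlorophenyl member carries a second benzene ring there, attached through a carbon-carbon bond, with a chlorine on the carbon neighbouring that link. Either way, the varied group stands next to an atom whose bonds change and on none of those atoms itself: its ring carbon is bonded directly to C9, and it has this place on the left-hand and right-hand sides alike.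

Now the two ends of each reaction. On the left-hand side stands a thiocarbonyl compound: the ring is attached through C9 to O6, O6 is attached to C8, and C8 bears a methylthio group and a double bond to S2. On the right-hand side stands its isomer, a carbonyl compound, with the ring attached through C9 to S2. The bond changes are identical in the two members. C9-S2 is a new bond on the right-hand side, and C9-O6 is lost. O6-C8 rises to a double bond, and C8-S2 drops to a single bond.

A reaction energy is, for both members, the difference between the reactant and the product, each at its lowest located minimum, left-hand side subtracted from right-hand side; the level B3LYP-D3(BJ)/def2-SVP and electronic energy are common to the four reaction energies; the structures of reactants and products were optimised once, in the gas phase, and both media use them; lower means further towards the negative; at 1.0 kcal/mol or less apart, two reaction energies are too close to call.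

The reaction energies in the gas phase are -14.3 kcal/mol (the methoxy member) and -11.3 kcal/mol (the 2-chlorophenyl member); the two differ by 3.0 kcal/mol, with the methoxy member the lower.

Taken in a conductor-like polarizable continuum model of toluene, the reaction energy is -14.2 kcal/mol in the methoxy member's case and -11.2 kcal/mol in the 2-chlorophenyl member's, so that the methoxy member lies 3.0 kcal/mol lower.

Run the 2-chlorophenyl member's reaction forwards and the methoxy member's backwards, on paper: the energy of that exchange is the 2-chlorophenyl member's reaction energy less the methoxy member's.

The methoxy member's reaction energy shifts by +0.1 kcal/mol between the gas phase and the conductor-like model of toluene; the 2-chlorophenyl member's shifts by +0.1 kcal/mol: the difference stays at +3.0 kcal/mol, the same to the tenth.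

Within the class (160 counted pairs from 145 reactions), this change of medium shifts a reaction energy by 0.3 kcal/mol and the difference within a pair by 0.1 kcal/mol, median sizes; in eight pairs out of ten the difference changes by at most 0.3 kcal/mol; a lower member is named in the gas phase in 60 pairs; in the conductor-like model of toluene that member stays lower in 53, gives way in none, and the call is too close in 7; the pairs counted for the class include this pair.

If a further pair from the class is to be judged, estimate the difference in the conductor-like model of toluene by the one in the gas phase; eight times out of ten the two lie within 0.3 kcal/mol; of the 60 ranked pairs the ranking survives in 53; for a single reaction energy the median shift is 0.3 kcal/mol: at least twice a difference's 0.1 kcal/mol; agreement between the two settings is counted; the accuracy of the continuum model is a separate matter.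

In this pair the difference is the same to the tenth at both settings, within the rule's 0.3 kcal/mol; the methoxy member stays the lower member, in the gas phase and in the conductor-like model of toluene.

How often such an estimate holds was counted on some computed cases of the class; for further cases it may hold less often.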